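If the cyanomethyl group in `C/[C:5](CC#N)=[S+:4]\[O-:8].c1coc([C:2]#[CH:7])n1>>C[C@:5]1(CC#N)[S:4][O:8][CH:7]=[C:2]1c1ncco1` becomes the acetyl group in `CC(=O)/[C:5](C)=[S+:4]/[O-:8].c1coc([C:2]#[CH:7])n1>>CC(=O)[C@@:5]1(C)[S:4][O:8][CH:7]=[C:2]1c1ncco1`, what happens to the step?

Begin with the bonds. Two bonds have to be made, C5-C2 and O8-C7, and none has to be broken: C5-S4 drops to a single bond and C2-C7 drops to a double bond. C5, S4, O8, C7 and C2 end up as one ring of five atoms, with the oxazole ring attached at C2.

Now look at what differs. In both members C5 carries a methyl group, and the second group on C5 is the one that changes: cyanomethyl in one member, acetyl in the other. The partner with the triple bond is the same in both. The change sits directly on an atom that gains a bond: C5, one end of C5-C2. O8, the end of the other new bond, lies two bonds from C5, through S4.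

That leaves three questions. How high is the barrier with each group? What does each transition state look like at C5 and at C2? Where does each step end?

Unless something else is named, barriers are counted from the separated molecules and given in electronic energy, in the gas phase, at ωB97M-V/def2-TZVP//B3LYP-D3(BJ)/def2-SVP. For this pair, from the cyanomethyl member to the acetyl member the barrier in electronic energy above the separated molecules at ωB97M-V/def2-TZVP//B3LYP-D3(BJ)/def2-SVP in the gas phase goes up by 2.8 kcal/mol, from 19.7 kcal/mol to 22.5 kcal/mol.

Next, the two transition states, side by side. The charges are IAO charges and the bond orders are of Wiberg's kind, in the IAO basis, at B3LYP-D3(BJ)/def2-SVP. The transition state is early in both members, and the two members are about the same in the share of its change in bond order that C5-C2 has made, the share of its change in bond order that O8-C7 has made and the charge on C7, all at the transition state.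

What differs starts where the group stands. What charge does C5 carry in each member? The charge on C5 at the transition state of the cyanomethyl member, -0.09 e, is more positive than that at the transition state of the acetyl member, -0.16 e. The new bond from C5 runs to C2, the alkyne carbon bearing the oxazole ring. What charge sits at that end? The charge on C2 at the transition state of the cyanomethyl member, -0.15 e, is more negative than that at the transition state of the acetyl member, -0.10 e.

Then the other new bond, O8-C7. O8 carries the formal negative charge in each drawn reactant, and its charge at the transition state is the next thing to read. The charge on O8 at the transition state of the cyanomethyl member, -0.66 e, is more negative than that at the transition state of the acetyl member, -0.62 e.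

Where does the step end? Both products hold the ring of five atoms with the varied group on C5. The reaction energy in electronic energy between the separate, relaxed molecules of the two sides at ωB97M-V/def2-TZVP//B3LYP-D3(BJ)/def2-SVP in the gas phase for the cyanomethyl member, -57.6 kcal/mol, is lower than that for the acetyl member, -55.8 kcal/mol.

For a second reading of the barriers, the barrier in electronic energy above the separated molecules at B3LYP-D3(BJ)/def2-SVP in the gas phase for the acetyl member, 10.7 kcal/mol, is higher than that for the cyanomethyl member, 8.6 kcal/mol.

Does the charge on C2 go along with the barrier here?

In this pair the lower barrier in electronic energy above the separated molecules at ωB97M-V/def2-TZVP//B3LYP-D3(BJ)/def2-SVP in the gas phase goes with the more negative charge on C2 at the transition state.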